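The one bond to be broken in `CO[C:4]1=[CH:9][C:7](=O)[C@@H:5]1OC(F)(F)F>>CO/[C:4]([CH:9]=[C:7]=O)=[CH:5]/OC(F)(F)F` is C7-C5. The step drawn here, read from left to right, is an electrocyclic ring opening of a cyclobutenone to a vinylketene.

Start on the left, with `CO[C:4]1=[CH:9][C:7](=O)[C@@H:5]1OC(F)(F)F`, and walk round its four-membered ring, which is all carbon. C4 and C9 are joined by the ring's double bond. C7 is the carbonyl carbon, with its oxygen outside the ring. C5 is the one saturated carbon of the ring, bonded to both C7 and C4.

Now the groups, which are what a synthetic chemist looks at next. C4 carries a methoxy group. C9 carries one hydrogen and nothing else. C5 carries one hydrogen and a trifluoromethoxy group, and as drawn it is a stereocentre. The two oxygen groups therefore stand on neighbouring ring carbons, C4 and C5, and the carbonyl carbon C7 stands next to C5 on one side and next to C9 on the other.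

Then the bookkeeping of the bonds. C7-C5 breaks. That is the one bond lost, and no new bond forms between atoms that were apart, so the four carbons stay linked in a row: C7, C9, C4, C5. C4-C5 rises to a double bond. C9-C4 drops to a single bond. C7-C9 rises to a double bond, and C7 ends up with a double bond on each side, one to C9 and one to its oxygen.

That gives the open chain on the right, `CO/[C:4]([CH:9]=[C:7]=O)=[CH:5]/OC(F)(F)F`, an isomer of the starting material with nothing added and nothing lost. The ketene end is C9 and C7, with the hydrogen still on C9. The other end is the new double bond between C4 and C5, which has an oxygen group at each of its carbons: methoxy on C4, trifluoromethoxy on C5. As drawn, these two groups lie on opposite sides of that double bond, and C5, with its hydrogen still in place, is a stereocentre no more.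

One question remains for this step: how far apart have C7 and C5 come at the top of the path?

At B3LYP-D3(BJ)/def2-SVP in the gas phase: electronic energies, counted from the minimum at the reactant end of the path; a bond's progress is the share made of its change in Wiberg bond order between the path's two ends. The barrier comes to 29.5 kcal/mol, the reaction energy to +4.1 kcal/mol. At the saddle point C7-C5 measures 2.19 Å (bond order 0.35). 64%: so far the breaking bond has come at the saddle point; over 632 steps of the class, computed alike, the median is 59%, and the middle eight tenths run from 56% to 63%: this step lies at the upper edge of that span, within a point of its end. Halved at the median of their reaction energies, -1.5 kcal/mol, these steps show a median of 58% at the saddle points of the half with the lower reaction energies and of 60% in the other half: in this class the bonds have come less far at the saddle points of the steps with the lower reaction energies; this step is of the half with the higher reaction energies. Beside two other classes computed alike, from the most downhill on, each with its median reaction energy and the median of how far the bonds have come at its saddle points: 410 steps of the kind a 1,3-dipolar cycloaddition of a nitrile sulfide to an alkene: -33.6 kcal/mol, 27%; 299 steps of the kind a 1,3-dipolar cycloaddition of a sulfine (a thiocarbonyl oxide) to an alkene: -30.6 kcal/mol, 37%; this step's own class, 632 steps: -1.5 kcal/mol, 59%. Eight of ten or more of the steps of this step's class keep within 4 points of its median; allow for as much on a next step of the class; less far the lower that next step's reaction energy. At the more reliable ωB97M-V/def2-TZVP the median reaction energy for the 1,3-dipolar cycloaddition of a nitrile sulfide to an alkene would be about -44 kcal/mol in place of -33.6 kcal/mol. At ωB97M-V/def2-TZVP the median reaction energy for the 1,3-dipolar cycloaddition of a sulfine to an alkene would be about -27 kcal/mol in place of -30.6 kcal/mol.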